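A trifluoromethyl group on one ring carbon and an aryl group on another are the two substituents of the reactant in `COC(=O)c1ccc([C@H:1]2[CH2:4][C:9](C(F)(F)F)=[N:5]2)cc1>>COC(=O)c1ccc(/[CH:1]=[N:5]\[C:9](C(F)(F)F)=[CH2:4])cc1`. The reactant ring has four atoms, three carbons and one nitrogen, and it holds one carbon-nitrogen double bond. C9 bears the trifluoromethyl group and carries the double bond to N5. C1 is a stereocentre with one hydrogen and the aryl group, a benzene ring with a methyl ester para to the point of attachment, and it is joined to N5 by a single bond. C4 is the ring methylene, with two hydrogens, and it links C1 to C9. The single bond between C4 and C1 stands opposite the double bond between C9 and N5 across the ring. The ring opens where C4-C1 breaks. In the open-chain product, N5-C1 rises to a double bond, drawn in the (Z) form; C4-C9 rises to a double bond that makes C4 a terminal methylene end; and C9-N5 drops to a single bond, which lies between the two new double bonds.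

This reaction's class has a card (a summary in numbers, counted over reactions of one class), which rests on 40 reactions of our own computing; each is, as drawn, a four-electron ring opening of a 1-azetine; these reactions all start from a 1-azetine with a trifluoromethyl group at position 2 and a group at position 4; where a reaction has more than one path, the card counts the one that forms the new carbon-nitrogen double bond in the (Z) form. Measured from the minimum at the reactant end of the path, every barrier here is an electronic energy at ωB97M-V/def2-TZVP//B3LYP-D3(BJ)/def2-SVP in the gas phase. 39.2 kcal/mol is the card's median barrier, and 36.0 kcal/mol to 41.2 kcal/mol holds eight of ten of its barriers. As an estimate for a member left out, the median of the others has a mean absolute error of 1.6 kcal/mol; for 72% of the members it lies within two kcal/mol. Estimated from the other members alone, this reaction's barrier is 39.2 kcal/mol. Computed, this reaction's barrier comes to 38.9 kcal/mol. The range of eight in ten of the card's barriers has this one inside it. The estimate came out 0.3 kcal/mol too high, a miss smaller than the card's mean error of 1.6 kcal/mol. At the saddle point, C4-C1: between 2.13 Å and 2.16 Å in eight of ten of the card's reactions, 2.15 Å by the card's estimate, 2.15 Å in the calculation.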